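The groups beside the moving bond belong to this molecule, `c12[c:1]([n:6](-[c:8]3[cH:3]cc(F)c[c:5]3[F:4])[c:10](=[O:7])c(c1O)CCCC)[n:2]ccc2`, in which N6-C8 joins the lactam nitrogen to a fluorinated phenyl ring. Of the four atoms beside the axis, C5 bears a fluorine, C3 bears a hydrogen, C1 belongs to a fused ring and C10 bears a carbonyl oxygen. The fused ring at C1 is a pyridine ring, and its nitrogen N2 is bonded to C1. On the lactam ring, the carbon beside C10 carries a butyl chain and the next carbon carries a hydroxy group, while a further fluorine stands opposite C8 on the phenyl ring. The step is a rotation about the bond that joins two aromatic rings, by way of the flat form. The path turns the phenyl ring about N6-C8, from the outset to a finish drawn alike. The neural network potential OrbMol v2 supplied both geometries and energies.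

The blind forecast began by picturing the aryl ring almost square to the bicyclic lactam. The forecaster reasoned that O7 and the ortho fluorine F4 repelled each other through their bulk and their lone pairs. Conjugation across N6-C8 seemed worth little, since the lone pair of N6 was already committed to the carbonyl and the ring. A tilt away from square appeared likely, as the sides were unequal, with H3 drawn weakly towards N2 and F4 kept away from O7. In the flat form, the forecaster took F4 against O7 as the hard contact, a meeting of electron-rich atoms, and H3 against the lone pair of N2 as mildly attractive. That easy side seemed to let the aryl ring slide towards N2, while the angles at N6 splayed and the carbonyl bent to relieve strain. With just the O7 side truly congested and small atoms involved, the forecaster settled on a moderate barrier, well below that of a hindered biaryl.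

The potential was fitted to ωB97M-V with def2-TZVPD. The twist about N6-C8 is about 85° at the outset, 11° at the top and about 80° at the finish. The guess for the twist at the start, 80°, lay about 5° too narrow. At the top C1 faces C3 and C10 faces C5. At the top the dihedral angle C1-N6-C8-C5 comes to 174°. The contacts on the flanks involve the pyridine nitrogen and the carbonyl oxygen. Where C1 passes C3, the nearest approach is N2···H3 at 2.17 Å. Where C10 passes C5, O7···F4 closes to 2.41 Å at the top. The geometry at the moving bond comes next. At the outset the angle N6-C8-C5 is 120°, at the top 126°, at the finish 120°. At the outset N6-C8 is 1.43 Å, at the top 1.44 Å, at the finish 1.43 Å. The scale is gas-phase electronic energy, from the first minimum. The passage has a barrier of 25.8 kcal/mol. One initial conformer stands behind the barrier. For the barrier the guess came to 13.0 kcal/mol, 12.8 kcal/mol too low. The end minus the start is 0.1 kcal/mol, too little to call one the lower. Only this passage was computed, not the one that brings C1 past C5.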